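What does this step do to its two molecules, atom by atom: `O=[C:9]=[CH:7]F.CCO[CH:3]=[CH2:8]>>CCO[C@H:3]1[C@H:7](F)[C:9](=O)[CH2:8]1`?

Start with the groups on the reacting atoms. C7 bears a fluorine and a hydrogen, and its neighbour C9 bears the carbonyl oxygen. C3 bears the ethoxy group and a hydrogen, and its neighbour C8 is a methylene end. The step drawn here, read from left to right, is a [2+2] cycloaddition of a ketene with an alkene to a cyclobutanone. On the left stand two molecules: `O=[C:9]=[CH:7]F`, the ketene, with C9 doubly bonded to both C7 and the oxygen, and `[CH2:8]=[CH:3]OCC`, the alkene, with C3 and C8 joined by the double bond. On the right stands one molecule, `CCO[C@@H:3]1[CH2:8][C:9](=O)[C@H:7]1F`, the cyclobutanone. Two bonds are new there: C7-C3 forms, and C9-C8 forms. C7-C9 drops to a single bond, and C8-C3 drops to a single bond. The ring of the product has four members, and C3 and C7 are drawn as stereocentres.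

The two levels differ in how the energy is computed, not in the structures: the geometries are those of B3LYP-D3(BJ)/def2-SVP; electronic energies in the gas phase are used throughout; reaction energies are differences between the separate, relaxed molecules of the two sides. This step's reaction energy is -37.3 kcal/mol at M06-2X/def2-TZVP and -39.6 kcal/mol at ωB97M-V/def2-TZVP; the shift is -2.3 kcal/mol. Within the class, over 85 counted steps, the median shift is -2.9 kcal/mol, with eight of ten between -3.6 kcal/mol and -2.5 kcal/mol; among those counted, this step lies over that span. Given a further step of the class, take 2.9 kcal/mol off the value at M06-2X/def2-TZVP, and the result estimates that step's reaction energy at ωB97M-V/def2-TZVP, allowing 0.7 kcal/mol, that span's farthest reach from its median; the margin tells how well the one level can stand in for the other in this class, not how accurate either is. Worked on this step, -37.3 kcal/mol less 2.9 kcal/mol makes -40.2 kcal/mol; the value computed at ωB97M-V/def2-TZVP is -39.6 kcal/mol, 0.6 kcal/mol away, inside the margin; a step beyond the span's end nearer the median can still lie inside the margin, which is the span's longer side.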